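`N#CC/[C:3](=[CH:4]\CCCC[CH:6]=[CH2:7])[CH:2]=[CH2:5]`

In the reactant, C3 carries a cyanomethyl group and stands between C2 and C4. C4 carries a chain of four methylene units that ends at C6. C6 is doubly bonded to the methylene end C7, and C5 is a methylene end doubly bonded to C2. The reaction as drawn is `N#CC/[C:3](=[CH:4]\CCCC[CH:6]=[CH2:7])[CH:2]=[CH2:5]>>N#CC[C:3]1=[CH:2][CH2:5][CH2:7][C@H:6]2CCCC[C@@H:4]21`. The step drawn here, read from left to right, is an intramolecular Diels-Alder reaction. Two bonds form, C4-C6 and C5-C7. The new bond C4-C6 joins the two carbons that carry the chain, and the new bond C5-C7 joins the two methylene ends. As drawn, C3-C2 rises to a double bond, and C4-C3, C2-C5 and C6-C7 each drop to a single bond. The cyano group stands one saturated carbon away from C3.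

The forecaster reasoned that neither partner carried an activating group. The forecaster judged the cyano group to be insulated by that saturated carbon. The barrier should be typical of an unactivated pair, raised by the tether. The forecaster reasoned that the substituents at C4 and C6 would hold that pair apart, so C5-C7 should change before C4-C6. Both bonds should still develop in one transition state. With no strongly polarized partner, the transition state should be central. The path should run in a single stage, with no intermediate.

The profile can now be followed from the reactant end to the product end, under two conventions. Energies are given in electronic energy at B3LYP-D3(BJ)/def2-SVP in the gas phase and a barrier is counted from the minimum at the reactant end of the path, unless something else is named; the bond orders are of Wiberg's kind, in the IAO basis. The atoms to watch along the path are C4 and C6, and C5 and C7. The point at 4% of the stretch of the path in which the bonds change has an electronic energy at B3LYP-D3(BJ)/def2-SVP in the gas phase of 5.3 kcal/mol above the minimum at the reactant end of the path, with 2.67 Å for C4-C6 (bond order 0.06), 2.70 Å for C5-C7 (0.07).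

Where does the transition state lie? The transition state lies at 43% of the stretch of the path in which the bonds change. The blind forecast that the transition state would be central does not hold: at the transition state the two forming bonds stand, on average, at 33% of their change in bond order; under 40% counts as early and over 60% as late, so it is early; the per cent of the stretch measures something else, the place on the way. Do C4-C6 and C5-C7 change together or one after the other? C5-C7 and C4-C6 are about equally far along at the transition state. C4-C6 reaches half of its change at 55% of the stretch of the path in which the bonds change, and C5-C7 reaches half of its change at 52% of that stretch. On the sequence of the two bonds, the blind forecast that C5-C7 would change before C4-C6 along the path stays open: the calculation does not settle it.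

How high is the climb? The calculation gives a barrier of 17.9 kcal/mol at ωB97M-V/def2-TZVP//B3LYP-D3(BJ)/def2-SVP in the gas phase, in electronic energy, above the minimum at the reactant end of the path. On the path itself the climb comes to a barrier of 13.0 kcal/mol at B3LYP-D3(BJ)/def2-SVP in the gas phase, in electronic energy, above the minimum at the reactant end of the path. The blind forecast of 26.0 kcal/mol for the barrier in electronic energy above the minimum at the reactant end of the path at B3LYP-D3(BJ)/def2-SVP in the gas phase turned out 13.0 kcal/mol too high. As to the shape of the profile, the blind forecast that the path would run in one stage holds: the path has a single stage.

On the other side of the barrier, C4-C6 and C5-C7 are again the bonds to read. The point at 97% of the stretch of the path in which the bonds change has an electronic energy at B3LYP-D3(BJ)/def2-SVP in the gas phase of 29.3 kcal/mol below the minimum at the reactant end of the path, with 1.76 Å for C4-C6 (bond order 0.89), 1.67 Å for C5-C7 (0.95). The point at 97% of that stretch is not the path's end: its energy stands 13.7 kcal/mol above the minimum at the product end of the path. The step has a reaction energy of -43.0 kcal/mol at B3LYP-D3(BJ)/def2-SVP in the gas phase, in electronic energy, between the minima at the two ends of the path.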